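`CO[c:6]1[cH:5][cH:3]o[cH:9]1.FC(F)[CH:4]=[O:7]`

The furan `CO[c:6]1[cH:5][cH:3]o[cH:9]1` carries a methoxy group on C6, next to C9, and its ring oxygen lies between C9 and C3. Its partner is an aldehyde with C4 as the carbonyl carbon and O7 as the carbonyl oxygen: `O=CC(F)F` in the difluoromethyl member and `CC(=O)OCC=O` in the acetoxymethyl member. For the difluoromethyl member the reaction is drawn as `CO[c:6]1[cH:5][cH:3]o[cH:9]1.FC(F)[CH:4]=[O:7]>>CO[C:6]1=[CH:5][C@@H:3]2O[C@H:9]1[C@@H:4](C(F)F)[O:7]2`. Two bonds form, C9-C4 and C3-O7. C4-O7, C3-C5 and C6-C9 drop to single bonds, and C6-C5 rises to a double bond. The group that varies stands on C4 itself, an atom that gains a bond, and the furan is the same in both members.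

What should this change do to the barrier? The forecaster reasoned that a carbonyl group would need to be electron-poor to take up density from the furan. It argued, mistakenly, that the oxygen of the acetoxymethyl group would act from one carbon further off, with a diluted effect; in fact that oxygen stands on the carbon next to C4, just as the fluorine atoms do in the other member. It expected the two fluorine atoms of the difluoromethyl group to pull harder on C4, and that pull should make C4 more electrophilic toward C9. The forecaster concluded that the difluoromethyl member would have the lower barrier, and it guessed a size for the gap.

Here the level is ωB97M-V/def2-TZVP//B3LYP-D3(BJ)/def2-SVP in the gas phase, energies are told in electronic energy and a barrier is measured from the separated molecules, save where something else is named. The blind forecast that the difluoromethyl member would have the lower barrier holds: the barrier in electronic energy above the separated molecules at ωB97M-V/def2-TZVP//B3LYP-D3(BJ)/def2-SVP in the gas phase for the acetoxymethyl member, 18.1 kcal/mol, is higher than that for the difluoromethyl member, 11.8 kcal/mol. As to the size of the gap, the blind forecast of 2.0 kcal/mol for the gap by which the difluoromethyl member would lie below the other, both barriers taken in electronic energy above the separated molecules at ωB97M-V/def2-TZVP//B3LYP-D3(BJ)/def2-SVP in the gas phase, came out 4.3 kcal/mol too small. From one member to the other, the barrier in electronic energy above the separated molecules at ωB97M-V/def2-TZVP//B3LYP-D3(BJ)/def2-SVP in the gas phase of the acetoxymethyl member lies 6.3 kcal/mol above that of the difluoromethyl member. Beside these stands a second pair of barriers: the barrier in electronic energy above the separated molecules at B3LYP-D3(BJ)/def2-SVP in the gas phase for the acetoxymethyl member, 15.8 kcal/mol, is higher than that for the difluoromethyl member, 9.4 kcal/mol.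

Where does each step end? The reaction energy in electronic energy between the separate, relaxed molecules of the two sides at ωB97M-V/def2-TZVP//B3LYP-D3(BJ)/def2-SVP in the gas phase for the difluoromethyl member, -11.4 kcal/mol, is lower than that for the acetoxymethyl member, -6.6 kcal/mol.

How far has each new bond come at the transition state? The group stands on C4, the carbon of C9-C4, and C3-O7 closes the ring at the other end of the carbonyl. The bond orders are of Wiberg's kind, in the IAO basis, at B3LYP-D3(BJ)/def2-SVP. The difluoromethyl member shows lengths of 1.81 Å for C9-C4 and 2.15 Å for C3-O7 at the transition state of the difluoromethyl member, and the acetoxymethyl member shows lengths of 1.79 Å for C9-C4 and 2.09 Å for C3-O7 at the transition state of the acetoxymethyl member. The two members are about the same in the C9-C4 distance, the share of its change in bond order that C9-C4 has made and the share of its change in bond order that C3-O7 has made, all at the transition state.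

Which bond is further along inside each member? At the transition state of the difluoromethyl member, C9-C4 is further along than C3-O7, and at the transition state of the acetoxymethyl member, C3-O7 is less advanced than C9-C4. On the position along the path, the transition state is central in both members.

That leaves the oxygen end of the new ring. Set side by side, C3-O7 at the transition state of the acetoxymethyl member, 2.09 Å, is shorter than that bond at the transition state of the difluoromethyl member, 2.15 Å.

Does the C3-O7 distance at the transition state go along with the barrier here?

In this pair the lower barrier in electronic energy above the separated molecules at ωB97M-V/def2-TZVP//B3LYP-D3(BJ)/def2-SVP in the gas phase goes with the longer C3-O7 distance at the transition state.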